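`COC(=O)C[C:9]#[N+:1][S-:5].c1cncc([C:6]#[CH:8])c1>>COC(=O)C[c:9]1[n:1][s:5][c:6](-c2cccnc2)[cH:8]1`

`CCC[C:9]#[N+:1][S-:5].c1cncc([C:6]#[CH:8])c1>>CCC[c:9]1[n:1][s:5][c:6](-c2cccnc2)[cH:8]1`

Taken from left to right as drawn, the one reaction is a 1,3-dipolar cycloaddition of a nitrile sulfide to an alkyne and so is the other.

One change between the two structures: the (methoxycarbonyl)methyl member has a (methoxycarbonyl)methyl group on C9, the propyl member a propyl group there. On the left-hand side of each reaction stand two molecules. One is the nitrile sulfide, a chain of C9, N1 and S5 with C9-N1 drawn as a triple bond, a formal plus charge on N1 and a formal minus charge on S5. The other is the same in both members: an alkyne whose end carbon C8 carries a hydrogen and whose other carbon C6 is attached to a pyridine ring. The right-hand side of each reaction is one molecule, with a new five-membered ring of one sulfur, one nitrogen and three carbons. In ring order the atoms are S5, N1, C9, C8, C6, and the pyridine ring hangs on C6. Two bonds are new on the right: C9-C8 forms and S5-C6 forms. The triple bonds C9-N1 and C8-C6 are gone, each of these atom pairs now being joined by a bond of the ring, and the formal charges on N1 and S5 are gone too. The changed group is on C9 on both sides: on the left on the carbon end of the nitrile sulfide, on the right on a ring carbon. C9 is one of the atoms whose bonds change, so in both members the group sits directly on such an atom.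

The same structures, those optimised in the gas phase, are used in both media; two reaction energies within 1.0 kcal/mol of each other are too close to call; otherwise the more negative one is named as the lower; what is compared throughout is the electronic reaction energy at B3LYP-D3(BJ)/def2-SVP; right-hand side less left-hand side, taken between the separate, relaxed molecules of the two sides: that is either member's reaction energy.

In the gas phase the reaction energy of the (methoxycarbonyl)methyl member is -84.2 kcal/mol and that of the propyl member -80.3 kcal/mol; the two differ by 3.9 kcal/mol, with the (methoxycarbonyl)methyl member the lower.

The (methoxycarbonyl)methyl member has a reaction energy of -78.9 kcal/mol in a conductor-like polarizable continuum model of acetonitrile, the propyl member one of -75.5 kcal/mol, so that the (methoxycarbonyl)methyl member lies 3.4 kcal/mol lower.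

On paper, the propyl member's reaction forwards and the (methoxycarbonyl)methyl member's backwards add up to an exchange, whose energy is the propyl member's reaction energy less the (methoxycarbonyl)methyl member's.

As the medium changes, the (methoxycarbonyl)methyl member's reaction energy shifts by +5.3 kcal/mol, the propyl member's by +4.8 kcal/mol; with its sign, the difference is +3.9 kcal/mol before and +3.4 kcal/mol after the change, 0.5 kcal/mol apart.

From 281 reactions of this class 363 pairs were formed and counted: signs aside, the median is 3.5 kcal/mol for a reaction energy's shift and 0.4 kcal/mol for a difference's change, and 1.0 kcal/mol bounds the change in eight pairs out of ten; 186 pairs can be ranked in the gas phase, and in the conductor-like model of acetonitrile the ranking is unchanged in 168, reversed in 6 and lost, as too close, in 12; that count includes this pair.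

On a further pair from this class, the difference in the gas phase is kept as the estimate in the conductor-like model of acetonitrile, with 1.0 kcal/mol either way covering eight cases out of ten; the ranking is kept in 168 of 186 ranked pairs; one reaction energy alone shifts by 3.5 kcal/mol in the median, at least double the 0.4 kcal/mol of a difference; whether the continuum model is right in itself, these counts do not say.

The rule, applied to this pair, misses by 0.5 kcal/mol, within the 1.0 kcal/mol allowed; in the gas phase as in the conductor-like model of acetonitrile, the lower reaction energy belongs to the (methoxycarbonyl)methyl member.

How often such an estimate holds was counted on some computed cases of the class; for further cases it may hold less often.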